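`CC(=O)/[CH:2]=[N+:6](/C)[O-:4].COC(=O)CC[C:5]#[CH:8]>>COC(=O)CC[C:5]1=[CH:8][O:4][N:6](C)[C@@H:2]1C(C)=O`

`CC(=O)/[CH:2]=[N+:6](/C)[O-:4].CCCC[C:5]#[CH:8]>>CCCC[C:5]1=[CH:8][O:4][N:6](C)[C@@H:2]1C(C)=O`

Taken from left to right as drawn, each of the two reactions is a 1,3-dipolar cycloaddition of a nitrone to an alkyne.

The (methoxycarbonyl)methyl member and the propyl member start from one and the same nitrone, which carries an acetyl group on C2 and a methyl group on N6, with a positive formal charge on N6 and a negative one on O4. Its partner on the left-hand side is in each case a terminal alkyne, with the hydrogen on C8 and a chain on C5. On the right-hand side stands a single molecule per member. It has two new bonds that the left-hand side lacks: C2-C5 and O4-C8. They close a five-membered ring of C2, C5, C8, O4 and N6. C2-N6 drops to a single bond, C5-C8 drops from a triple to a double bond, and the formal charges on N6 and O4 are gone. The chain on C5 begins with a methylene group in each member. What hangs on that methylene is the one change: a (methoxycarbonyl)methyl group in the one member, a propyl group in the other. This group stands on none of the atoms whose bonds change, nor next to one: that methylene separates it from C5, which is an alkyne carbon on the left-hand side and a ring carbon on the right-hand side.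

The four numbers rest on the structures optimised at B3LYP-D3(BJ)/def2-SVP; for both members the reaction energy is taken between the separate, relaxed molecules of the two sides, right-hand side less left-hand side; gas phase and electronic energy are common to the four reaction energies; lower means more negative or less positive, and a lower member is named only where the two differ by more than 1.0 kcal/mol.

The reaction energies at B3LYP-D3(BJ)/def2-SVP are -49.9 kcal/mol (the (methoxycarbonyl)methyl member) and -47.3 kcal/mol (the propyl member), so that the (methoxycarbonyl)methyl member lies 2.6 kcal/mol lower.

At ωB97M-V/def2-TZVP, -51.0 kcal/mol is computed as the reaction energy of the (methoxycarbonyl)methyl member, -49.3 kcal/mol as that of the propyl member: the (methoxycarbonyl)methyl member is lower in reaction energy by 1.7 kcal/mol.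

The propyl member's reaction energy less the (methoxycarbonyl)methyl member's equals the energy of an exchange on paper, in which the propyl member's reaction runs forwards and the (methoxycarbonyl)methyl member's backwards.

The (methoxycarbonyl)methyl member's reaction energy shifts by -1.1 kcal/mol between B3LYP-D3(BJ)/def2-SVP and ωB97M-V/def2-TZVP; the propyl member's shifts by -2.0 kcal/mol; the difference was +2.6 kcal/mol and becomes +1.7 kcal/mol: a change of 0.9 kcal/mol.

From 451 reactions of this class 474 pairs were formed and counted: 0.7 kcal/mol is the median size of a difference's change, 1.0 kcal/mol that of a reaction energy's shift; in eight pairs out of ten the change is 1.9 kcal/mol or less; of 310 pairs with a lower member at B3LYP-D3(BJ)/def2-SVP, that member is still the lower at ωB97M-V/def2-TZVP in 280, the other one in 1, and the call is too close in 29; this pair is one of the pairs counted for the class.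

In the case of one more pair from this class, estimate the difference at ωB97M-V/def2-TZVP by the one at B3LYP-D3(BJ)/def2-SVP; eight times out of ten the two lie within 1.9 kcal/mol; the lower member stays the lower in 280 of 310 pairs that can be ranked; single reaction energies are shifted more, but less than twice as much: 1.0 kcal/mol against 0.7 kcal/mol in the median; the counts compare one setting with the other and give no verdict on either level.

In this pair the difference changes by 0.9 kcal/mol, within the rule's 1.9 kcal/mol; and the (methoxycarbonyl)methyl member keeps the lower reaction energy from B3LYP-D3(BJ)/def2-SVP to ωB97M-V/def2-TZVP.

How often such an estimate holds was counted on some computed cases of the class; for further cases it may hold less often.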